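`CC(=O)[CH:4]=[N+:8]=[N-:3].C[C:5](C)=[CH2:1]`

What does a reader with nothing but the two drawn molecules think of first? The forecaster thought of a ring closure in which the two ends of the diazo unit add across the double bond of the alkene. It reasoned that C4 would act as the attacking end of the diazo unit and that the unsubstituted alkene carbon C1 would accept that attack best. The two methyl groups on C5 were thought to support positive character there and to block approach to that carbon. The forecaster therefore expected the contact of C4 with C1 to be the closer of the two at the saddle point and expected the contact of N3 with C5 to stay appreciably longer. For the barrier, the forecaster reasoned that the acetyl group would damp the attack from C4 somewhat. It also expected the two methyl groups and the cost of bringing two molecules together to push the free energy of activation up. Since two new single bonds would replace a double bond and the diazo unit, the forecaster expected a strongly exergonic step, and it concluded that the transition state should lie on the early side of the path.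

Which molecule carries which atom has to be fixed before anything is checked: partner A is `CC(=O)[CH:4]=[N+:8]=[N-:3]`, which bears N3, C4 and N8, and partner B is `[CH2:1]=[C:5](C)C`, which bears C1 and C5. As drawn, C4-C1 forms and N3-C5 forms, and the product is a ring of five atoms with both methyl groups on C5 and the acetyl group on C4.

How close have the carbon atoms come at the saddle point? The optimised structure has C4-C1 at 2.23 Å at the transition state. The forecast of 2.20 Å for C4-C1 is 0.03 Å shorter than the calculated value and counts as a hit. And the contact from nitrogen to the carbon with the methyl groups? Here the same structure shows N3-C5 at 2.21 Å. On this second distance, the forecast of 2.50 Å for N3-C5 is 0.29 Å longer than the calculated value. Is the stationary point a true saddle? Its vibrational analysis yields a single imaginary frequency of 478i cm-1.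

Distances alone do not say how much bonding there is, and a bond order needs a definition: the bond orders are of Wiberg's kind, in the IAO basis and the charges are IAO charges, at B3LYP-D3(BJ)/def2-SVP. With that settled, the bond order of C4-C1 at the transition state, 0.36, and that of N3-C5, 0.31, are about the same. How much of the way to the product is that? In the calculation, the two forming bonds have made 35% of their change in bond order on average at the transition state. As to the place of the saddle point on the path, the blind forecast that the transition state would be early holds: the transition state is early.

What remains is the height, and a height means nothing until its convention is named: the level is ωB97M-V/def2-TZVP//B3LYP-D3(BJ)/def2-SVP in the gas phase and the energies are given in free energy (low modes after Grimme, 1 atm), unless something else is named; a barrier is counted from the separated molecules. How much does the choice of method matter on one fixed geometry? One single point on that geometry gives a barrier in free energy (low modes after Grimme, 1 atm) above the separated molecules at B3LYP-D3(BJ)/6-31G(d)//B3LYP-D3(BJ)/def2-SVP in the gas phase that comes to 29.0 kcal/mol. The reference method arrives at a barrier in free energy (low modes after Grimme, 1 atm) above the separated molecules at ωB97M-V/def2-TZVP//B3LYP-D3(BJ)/def2-SVP in the gas phase that comes to 34.2 kcal/mol. The blind forecast of 29.0 kcal/mol for the barrier in free energy (low modes after Grimme, 1 atm) above the separated molecules at ωB97M-V/def2-TZVP//B3LYP-D3(BJ)/def2-SVP in the gas phase lies 5.2 kcal/mol under the calculated value.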